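Let us start with what is drawn on the board. In `C[S-:1]` the sulfur S1 carries the negative charge and one methyl group. In `C[CH:2](C)[F:7]` the carbon C2 carries two methyl groups, one hydrogen and the fluorine F7. Going to `C[S:1][CH:2](C)C` and `[F-:7]`, S1-C2 forms and C2-F7 breaks, and the negative charge ends on the fluorine.

Before we look at any energy, we have a forecast made from the structures alone. The forecaster reasoned that the two methyl groups on the attacked carbon would make the approach from the rear harder than at a primary carbon. It reasoned that fluoride should be a poor leaving group, and that the strong bond to fluorine would need much stretching before the top of the path. The forecaster thought that the large, polarizable sulfur should help the attack. A barrier above those of ordinary thiolate displacements on alkyl halides was expected. For the energy balance, the forecaster argued that the new bond to sulfur should be weaker than the bond given up. It thought that the polar medium would stabilise the small fluoride ion enough to make up for that.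

Now we need a convention: energies are given in electronic energy at ωB97M-V/def2-TZVP//B3LYP-D3(BJ)/ma-def2-SVP (with p functions on hydrogen) in a conductor-like polarizable continuum model of acetonitrile, unless something else is named, and a barrier is counted from the separated molecules; the geometries were optimised in that medium too. For the balance of the two sides we find a -5.5 kcal/mol reaction energy in electronic energy between the separate, relaxed molecules of the two sides at ωB97M-V/def2-TZVP//B3LYP-D3(BJ)/ma-def2-SVP (with p functions on hydrogen) in a conductor-like polarizable continuum model of acetonitrile. The blind forecast of -4.0 kcal/mol for the reaction energy in electronic energy between the separate, relaxed molecules of the two sides at ωB97M-V/def2-TZVP//B3LYP-D3(BJ)/ma-def2-SVP (with p functions on hydrogen) in a conductor-like polarizable continuum model of acetonitrile lies 1.5 kcal/mol over the calculated value and counts as a hit. For the height of the saddle point, the calculation gives a barrier of 29.0 kcal/mol in electronic energy above the separated molecules at ωB97M-V/def2-TZVP//B3LYP-D3(BJ)/ma-def2-SVP (with p functions on hydrogen) in a conductor-like polarizable continuum model of acetonitrile. On that height: the blind forecast of 26.0 kcal/mol for the barrier in electronic energy above the separated molecules at ωB97M-V/def2-TZVP//B3LYP-D3(BJ)/ma-def2-SVP (with p functions on hydrogen) in a conductor-like polarizable continuum model of acetonitrile lies 3.0 kcal/mol under the calculated value.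

That is one number for this saddle point, and we can write others next to it. Across the methods, with the saddle point and the minima on both sides kept as optimised at B3LYP-D3(BJ)/ma-def2-SVP (with p functions on hydrogen), the barrier in electronic energy above the separated molecules in a conductor-like polarizable continuum model of acetonitrile comes to 23.4 kcal/mol at B3LYP-D3(BJ)/ma-def2-SVP (with p functions on hydrogen), 23.4 kcal/mol at B3LYP-D3(BJ)/def2-TZVP, 30.7 kcal/mol at ωB97X-D/def2-TZVP and 29.0 kcal/mol at ωB97M-V/def2-TZVP. The medium comes next on our board, where going from the gas phase to a conductor-like polarizable continuum model of dichloromethane at B3LYP-D3(BJ)/ma-def2-SVP (with p functions on hydrogen), both on the geometries optimised in a conductor-like polarizable continuum model of acetonitrile, in electronic energy, raises the barrier, counted from the separated molecules, by 10.9 kcal/mol. For the medium of the geometries, going from the gas phase to a conductor-like polarizable continuum model of acetonitrile at B3LYP-D3(BJ)/ma-def2-SVP (with p functions on hydrogen), both on the geometries optimised in a conductor-like polarizable continuum model of acetonitrile, in electronic energy, raises the barrier, counted from the separated molecules, by 11.9 kcal/mol. And for the third medium, going from the gas phase to a conductor-like polarizable continuum model of water at B3LYP-D3(BJ)/ma-def2-SVP (with p functions on hydrogen), both on the geometries optimised in a conductor-like polarizable continuum model of acetonitrile, in electronic energy, raises the barrier, counted from the separated molecules, by 12.1 kcal/mol.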